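The bonds that have to be made and broken are read from the labels of `C[CH:3]([CH:7]=[CH2:1])[CH:9](NN)[CH3:4]>>C/[CH:3]=[CH:7]\[CH3:1].NN[CH:9]=[CH2:4]`. The class of this step gathers steps that start from one molecule, drawn from two public data sets and recomputed at one level, in each of which, as here, a carbon-hydrogen bond forms, a carbon-carbon bond breaks, a carbon-hydrogen bond breaks, two carbon-carbon single bonds become double bonds and a carbon-carbon double bond becomes a single bond. For the class it counts which bonds change and which of them share an atom, nothing else in the molecule; no member has more than 10 non-hydrogen atoms. The reactant is an acyclic molecule with one carbon-carbon double bond, between C7 and C1, and C1 is the methylene end of that vinyl unit. C3 bears a methyl group, one hydrogen, C7 and C9. C9 bears one hydrogen, C3, C4 and a hydrazinyl group, attached through nitrogen. C4 is a methyl carbon, and H4 is one of its three hydrogens. C3-C9 breaks, and this divides the reactant into two product molecules. H4-C4 breaks and the new bond C1-H4 forms, which places H4 on C1. C1-C7 drops to a single bond and C7-C3 rises to a double bond: one product is a butene with C1 as a methyl carbon, its two methyl groups drawn cis across C7-C3. C9-C4 rises to a double bond: the other product is a vinyl unit with the hydrazinyl group on C9 and C4 as its methylene end. At the saddle point the reacting atoms form a ring of six atoms: H4, C1, C7, C3, C9 and C4. B3LYP-D3(BJ)/def2-SVP, gas phase, for energies, geometries and harmonic frequencies alike; in this class one molecule passes through the saddle point, and both barriers count from the minimum at the reactant end of the path. The energy that vibrations keep at absolute zero, the zero-point energy, differs between starting point and saddle point: that difference is added to the electronic barrier. This step's barrier goes from 46.0 kcal/mol in electronic energy to 40.9 kcal/mol with zero-point energy: by -5.1 kcal/mol. Over 41 counted steps of the class: a median correction of -4.3 kcal/mol, -5.2 kcal/mol to -3.6 kcal/mol for four in five; this step's correction lies inside that range. To estimate a further step of this class, take 4.3 kcal/mol off its electronic barrier and expect to be within 0.9 kcal/mol, as for at least four in five counted steps. For this step the median correction gives 41.7 kcal/mol, the computed barrier 40.9 kcal/mol: a gap of 0.8 kcal/mol, inside the margin. This step's electronic barrier is better taken from ωB97M-V/def2-TZVP, which on the same geometries gives 56.1 kcal/mol.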